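Here is the step you asked about: `[Au+:5]<-1(<-[C:2](c2ccc(-c3nnc(-c4sccc4)o3)cc2[NH2:4])#[C:3]1C)<-[C:1]1N(c2c(cccc2C(C)C)C(C)C)C=CN1c1c(C(C)C)cccc1C(C)C>>[Au:5](<-[C:1]1N(c2c(C(C)C)cccc2C(C)C)C=CN1c1c(C(C)C)cccc1C(C)C)[C:2]1=[C:3]([NH2+:4]c2c1ccc(c2)-c1nnc(o1)-c1sccc1)C`. How steep is this climb? Geometries and energies were obtained with OrbMol v2, which is a neural network potential. Start at the thiophene ring and walk towards the metal. The thiophene is bonded to an oxadiazole ring, and the oxadiazole is bonded to a benzene ring. That benzene ring carries the amino group N4 and, on the neighbouring ring carbon, the alkyne carbon C2. C2-C3 is the triple bond, and C3 carries a methyl group. Both alkyne carbons lead us to the metal, Au5. Arrows mark atoms through which ligands lend electrons to the metal, and neighbouring carbons with arrows are held side-on as one unit. In the starting complex Au5 bears a bis(diisopropylphenyl) imidazolylidene carbene. The complex is a singly charged cation, computed without a counterion.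

What happens here is the closure of a five-membered ring by a neighbouring heteroatom on a gold-bound alkyne. In the drawing C3-N4 forms while Au5-C3 breaks. This is one step of the cycle, from a complex treated as formed. The new ring holds N4, C3, C2 and the benzene carbons that carry C2 and N4.

The forecaster was given the structures, the type of step, the method and a remark on the start, but no number. The forecaster read the carbene as a strong donor that held the gold as a linear cation of moderate acidity, and it judged the flanking aryl groups too remote from the reacting edge to add much cost. It pictured gold sliding from C3 onto C2 as the alkyne bent, leaving positive charge on C3, where the methyl group helped, and opening that carbon to the lone pair of N4. The closure looked awkward to it, since N4 had to reach across to the far alkyne carbon and lost conjugation with its ring as it pyramidalised. The electron-poor oxadiazole seemed to weaken the nitrogen a little while making the alkyne a little more electrophilic, and it judged that these effects would nearly cancel. With nothing in the gas phase to stabilise the developing ammonium and no base to take a proton, it placed the saddle moderately late, with a barrier of middling height, C3-N4 still well longer than a formed bond, and gold mostly slipped onto C2.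

Now for what the calculation found. Au5-C2 is 2.29 Å before the step, 2.09 Å at the saddle point and 2.04 Å after the step. The angle Au5-C2-C3 runs from 73° before the step to 103° in the transition structure and to 126° after the step. Before the step C2-C3 is 1.23 Å, at the saddle point 1.26 Å, after the step 1.34 Å. Before the step Au5-C1 is 2.03 Å, at the saddle point 2.04 Å, after the step 2.05 Å. At the saddle point the angle C1-Au5-C2 is 178°, after the step 179°. C3-N4 is 2.29 Å at the transition state and 1.52 Å after the step. Before the step Au5-C3 is 2.25 Å, at the transition state 2.66 Å, after the step 3.03 Å.

Set the forecast beside those geometries. The guess for C3-N4 at the transition state, 1.97 Å, was 0.32 Å too short. The guess for Au5-C3 at the saddle, 2.75 Å, was 0.09 Å too long.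

Then come the energies. OrbMol v2 aims to copy ωB97M-V/def2-TZVPD; a small network taught at this level on similar steps corrected its electronic energies. The electronic energies hold no zero-point energy. Barriers are counted from the starting form, in gas-phase electronic energy. The path passes through a saddle point 20.6 kcal/mol above the start. A single initial conformer lies behind the barrier. The end minus the start comes to 0.4 kcal/mol, and the two count as level. For the barrier the guess came to 15.0 kcal/mol, 5.6 kcal/mol too low.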